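`Br/[CH:9]=[CH:1]/[CH:7]=[CH2:8].N#CCOC(=O)[CH:4]=[CH2:6]`

Six atoms make up the ring in which everything happens: C9, C1, C7 and C8 of the diene `C=C/C=C/Br`, and C4 and C6 of its partner `C=CC(=O)OCC#N`. Written with labels, the step is `Br/[CH:9]=[CH:1]/[CH:7]=[CH2:8].N#CCOC(=O)[CH:4]=[CH2:6]>>N#CCOC(=O)[C@@H:4]1[C@@H:9](Br)[CH:1]=[CH:7][CH2:8][CH2:6]1`. Reading the drawn structures, C8-C6 forms and C9-C4 forms. C8-C7, C1-C9 and C6-C4 each drop to a single bond, while C7-C1 rises to a double bond. The product `N#CCOC(=O)[C@H:4]1[CH2:6][CH2:8][CH:7]=[CH:1][C@@H:9]1Br` carries bromine on C9 and the ester group on C4, next to each other in a six-membered ring. The saddle point located is the exo one, with the diene s-cis.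

How high is the barrier? Before any figure can mean something, what has to be known is what kind of figure it is. The convention comes first: energies are given in electronic energy at ωB97M-V/def2-TZVP//B3LYP-D3(BJ)/def2-SVP in the gas phase, unless something else is named, and a barrier is counted from the separated molecules. In those terms the saddle point stands at a barrier of 15.6 kcal/mol in electronic energy above the separated molecules at ωB97M-V/def2-TZVP//B3LYP-D3(BJ)/def2-SVP in the gas phase.

What does the vibrational ground state do to that? With it included, the calculation yields a barrier of 17.5 kcal/mol in electronic energy with zero-point energy above the separated molecules at ωB97M-V/def2-TZVP//B3LYP-D3(BJ)/def2-SVP in the gas phase. And with thermal terms? Next comes a barrier of 16.6 kcal/mol in enthalpy above the separated molecules at ωB97M-V/def2-TZVP//B3LYP-D3(BJ)/def2-SVP in the gas phase. What of the free energy? Here going from electronic energy to free energy (harmonic, 1 atm) at B3LYP-D3(BJ)/def2-SVP in the gas phase raises the barrier, counted from the separated molecules, by 15.7 kcal/mol, and the result is a barrier of 31.3 kcal/mol in free energy (harmonic, 1 atm) above the separated molecules at ωB97M-V/def2-TZVP//B3LYP-D3(BJ)/def2-SVP in the gas phase. How are the soft vibrations handled? Treated otherwise, they lead to a barrier of 32.0 kcal/mol in free energy (low modes after Grimme, 1 atm) above the separated molecules at ωB97M-V/def2-TZVP//B3LYP-D3(BJ)/def2-SVP in the gas phase.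

Which concentration does a free energy refer to? The standard state of a free energy for dissolved species is a fixed reference concentration of one mole per litre for every species, in place of the reference pressure used for a gas.

Does the functional matter when the geometries stay fixed? Side by side, the barrier in electronic energy above the separated molecules in the gas phase, always with the saddle point and the minima on both sides as optimised at B3LYP-D3(BJ)/def2-SVP, comes to 7.8 kcal/mol at B3LYP-D3(BJ)/def2-SVP, 19.0 kcal/mol at B3LYP/6-31G(d), 10.9 kcal/mol at M06-2X/6-31G(d), 16.3 kcal/mol at ωB97X-D/def2-TZVP and 15.6 kcal/mol at ωB97M-V/def2-TZVP. Against the geometry's own level, going from B3LYP-D3(BJ)/def2-SVP to B3LYP/6-31G(d)//B3LYP-D3(BJ)/def2-SVP, in electronic energy in the gas phase, raises the barrier, counted from the separated molecules, by 11.2 kcal/mol. Likewise, going from B3LYP-D3(BJ)/def2-SVP to M06-2X/6-31G(d)//B3LYP-D3(BJ)/def2-SVP, in electronic energy in the gas phase, raises the barrier, counted from the separated molecules, by 3.1 kcal/mol. For the third, going from B3LYP-D3(BJ)/def2-SVP to ωB97X-D/def2-TZVP//B3LYP-D3(BJ)/def2-SVP, in electronic energy in the gas phase, raises the barrier, counted from the separated molecules, by 8.5 kcal/mol.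

What does a surrounding medium do? For acetonitrile, going from the gas phase to the SMD (solvation model based on density) continuum model of acetonitrile at B3LYP-D3(BJ)/def2-SVP, in electronic energy, moves the barrier, counted from the separated molecules, by 0.5 kcal/mol, which counts as about the same. For toluene, going from the gas phase to the SMD (solvation model based on density) continuum model of toluene at B3LYP-D3(BJ)/def2-SVP, in electronic energy, moves the barrier, counted from the separated molecules, by 0.6 kcal/mol, which counts as about the same.

Which single figure joins the soft-mode treatment with the concentration standard? The computed value is a barrier of 30.1 kcal/mol in free energy (low modes after Grimme, 1 M) above the separated molecules at ωB97M-V/def2-TZVP//B3LYP-D3(BJ)/def2-SVP in the gas phase.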